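In `CO[C:6]([CH:1]=[CH2:7])=[CH2:8].CO/[CH:5]=[CH:3]/[N+](=O)[O-]>>CO[C:6]1=[CH:1][CH2:7][C@@H:5](OC)[C@H:3]([N+](=O)[O-])[CH2:8]1`, a methoxy group sits on C6, an inner carbon of the chain C7, C1, C6, C8, and the two ends of that chain, C7 and C8, are bare methylene carbons. On the other molecule, the two carbons of the double bond each carry a group: a methoxy group on C5 and a nitro group on C3.

Which bonds change? C7-C5 forms and C8-C3 forms, so a six-membered ring closes. C7-C1, C6-C8 and C5-C3 each drop to a single bond, and C1-C6 rises to a double bond. The step drawn here, read from left to right, is a Diels-Alder reaction.

Where does the energy of this step come from? The saddle point, with its reacting atoms in a ring of six atoms, is endo with respect to the nitro group. It and the minima on both sides were optimised at B3LYP-D3(BJ)/def2-SVP. The levels B3LYP/6-31G(d) and ωB97X-D/6-311+G(d,p) are single points on those geometries.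

That leaves open questions. What does leaving the geometry's own level do to the barrier, and how high is the barrier at each level? From here on, unless the sentence names something else, read every energy as electronic energy at B3LYP-D3(BJ)/def2-SVP in the gas phase and every barrier as measured from the separated molecules.

Take the shifts before the barriers, and begin with the level whose name shares its functional stem with the geometry's own. From B3LYP-D3(BJ)/def2-SVP to B3LYP/6-31G(d)//B3LYP-D3(BJ)/def2-SVP the barrier, counted from the separated molecules, rises by 10.5 kcal/mol (this shift includes the effect of dropping the dispersion correction); both barriers are in electronic energy in the gas phase. Then comes the level with a different functional in its name. From B3LYP-D3(BJ)/def2-SVP to ωB97X-D/6-311+G(d,p)//B3LYP-D3(BJ)/def2-SVP the barrier, counted from the separated molecules, rises by 7.3 kcal/mol; both barriers are in electronic energy in the gas phase.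

What do the barriers themselves come to, in the same order? Level after level on the same structures (the saddle point and the minima on both sides, from B3LYP-D3(BJ)/def2-SVP), the barrier in electronic energy above the separated molecules in the gas phase reads 16.1 kcal/mol at B3LYP-D3(BJ)/def2-SVP, 26.6 kcal/mol at B3LYP/6-31G(d) and 23.4 kcal/mol at ωB97X-D/6-311+G(d,p).

What separates the two sides of the step, the open chain and the alkene on the left and the ring on the right? The calculation has a reaction energy of -43.2 kcal/mol at B3LYP-D3(BJ)/def2-SVP in the gas phase, in electronic energy, between the separate, relaxed molecules of the two sides. The next level in the same order brings a reaction energy of -35.6 kcal/mol at B3LYP/6-31G(d)//B3LYP-D3(BJ)/def2-SVP in the gas phase, in electronic energy, between the separate, relaxed molecules of the two sides. Last comes a reaction energy of -46.5 kcal/mol at ωB97X-D/6-311+G(d,p)//B3LYP-D3(BJ)/def2-SVP in the gas phase, in electronic energy, between the separate, relaxed molecules of the two sides.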